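The forecaster saw the drawn structures, the bonds that change, the level and the medium, and it saw no number from the calculation. The step is drawn as `c1(ncnc2[nH]ccc21)-[c:8]1[cH:1][n:6](nc1)C1CCN(S(c2ccc(cc2)C#N)(=O)=O)CC1.[CH3:2]>>c1c[nH]c2ncnc([C:8]3C=N[N:6]([C@H:1]3[CH3:2])C3CCN(S(=O)(c4ccc(cc4)C#N)=O)CC3)c12`. In kind, the step is an attack of a small carbon radical at a ring carbon of a five-membered aromatic ring.

The substrate carries a five-membered ring with two adjacent nitrogens. N6 is joined to a six-membered ring that bears the arylsulfonyl group on its nitrogen. C8 bears the fused bicyclic group, and C1 lies between N6 and C8. The methyl radical brings in C2, and C1-C2 forms. In the product C1 bears a hydrogen and the methyl group, C1-C8 and N6-C1 are drawn as single bonds, and the radical centre is drawn on C8.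

The forecaster reasoned that attack on C1 would cost energy by breaking the aromatic sextet of the pyrazole. It reasoned that this ring is less strongly aromatic than benzene. The forecaster expected a well stabilised radical at C8, delocalised into the bicyclic group and the neighbouring carbon-nitrogen double bond. It reasoned that these two points should put the barrier slightly below that of methyl addition to a simple arene. The forecaster expected a clearly exothermic addition and a fairly early transition state. It expected the forming C1-C2 bond to be long there, well beyond a normal single bond.

Now the calculation. Numbers mean gas-phase electronic energy, measured from the separated molecules. The origin of both energies and geometries is OrbMol v2 (a neural network potential).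

How high is the climb? The addition comes out with a 4.9 kcal/mol barrier. The blind forecast of 8.0 kcal/mol for the barrier was 3.1 kcal/mol too high. The step as a whole has a -25.5 kcal/mol reaction energy, between the isolated, relaxed molecules of the two sides. The barrier belongs to one initial conformer.

How far do the ring bonds change? The substrate ring shows C1-C8 at 1.38 Å in the path's first minimum and an N6-C1 distance of 1.34 Å in the path's first minimum. The ring at the top of the climb has C1-C8 measuring 1.41 Å in the transition structure and an N6-C1 distance of 1.36 Å at the transition state. The drawn radical has a C1-C8 distance of 1.50 Å at the path's end and an N6-C1 distance of 1.47 Å at the product end.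

The question left is the new bond. The finished radical carries C1-C2 of length 1.53 Å at the end of the path. The forming bond shows a C1-C2 distance of 2.24 Å at the saddle point. The guess of 2.29 Å for C1-C2 turned out 0.05 Å too long. The potential stands in for ωB97M-V in def2-TZVPD. The energy of the separated reactants was raised by four tenths of a kcal/mol, to agree with DFT on like steps.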